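`CO[C:4]1=[N:1][C@H:2](OC(F)(F)F)[CH2:6]1`

C6-C2 has to break, and no new connection between atoms appears anywhere in this reaction. In the same step, C6-C4 rises to a double bond, N1-C2 rises to a double bond, and C4-N1 drops to a single bond.

My starting material is `CO[C:4]1=[N:1][C@H:2](OC(F)(F)F)[CH2:6]1`. It is a four-membered ring of three carbons and one nitrogen, with one double bond inside the ring, between a carbon and the nitrogen. Going round the ring by label: C4 is the ring carbon doubly bonded to N1, and it carries a methoxy group. N1 has nothing on it beyond its two ring neighbours, C4 and C2. C2 carries one hydrogen and a trifluoromethoxy group, and it is the stereocentre of the ring. C6 is the ring methylene, with two hydrogens and no other group, and it is joined to both C2 and C4. So each of the two oxygen groups sits on a ring carbon next to N1, and both of those carbons are neighbours of C6.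

The product is `CO[C:4](/[N:1]=[CH:2]\OC(F)(F)F)=[CH2:6]`, an open chain with no ring left. The backbone runs C6, C4, N1, C2, with two double bonds separated by one single bond. C6 is now a methylene end. C4 keeps its methoxy group and sits in the middle of the chain, between C6 and N1. C2 is the other end of the backbone and keeps its hydrogen and its trifluoromethoxy group. The stereocentre at C2 is gone. The new double bond at C2 is stereogenic, and it is drawn with C4 and the oxygen on C2 on the same side.

As drawn, this reaction is a four-electron ring opening of a 1-azetine; a card of that class is counted over 35 such reactions that we have computed ourselves, each with a path that joins its two ends; all of them are computed here along the path that forms the new stereogenic double bond in the (Z) form, start from a 2-methoxy-1-azetine with a group at position 4, a 2-phenyl-1-azetine with a group at position 4, a 4-methyl-1-azetine with a group at position 2 or a 1-azetine with a group at position 3, and have 11 to 15 non-hydrogen atoms in all. The level is ωB97M-V/def2-TZVP//B3LYP-D3(BJ)/def2-SVP in the gas phase, the energies are electronic, and a barrier counts from the minimum at the reactant end of the path. Eight of ten barriers of the card lie between 37.4 kcal/mol and 43.8 kcal/mol; the median is 41.9 kcal/mol. As an estimate for a member left out, the median of the others has a mean absolute error of 1.8 kcal/mol; for 69% of the members it lies within two kcal/mol. This reaction's own estimate, made without it, is 41.8 kcal/mol. Its calculated barrier is 47.5 kcal/mol. This barrier lies over the upper end of the span in which eight of ten of the card's barriers lie. The estimate is 5.7 kcal/mol too low; this miss is larger than the card's mean error, 1.8 kcal/mol. At the saddle point, C6-C2: between 2.15 Å and 2.23 Å in eight of ten of the card's reactions, 2.16 Å by the card's estimate, 2.24 Å in the calculation. As judged by how far its bonds have changed, the saddle point is central.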